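Exam question: when `[CH2:9]=[CH:1][CH:7]=[CH2:5]` and `CO/[CH:2]=[CH:3]/C#N` combine, what does the endo path show at its transition state, what does the exo path show at its own, and what separates the two?

The ring of reacting atoms has six members: C9, C1, C7 and C5 come from the diene, and C2 and C3 come from the alkene. The labelled reaction is `[CH2:9]=[CH:1][CH:7]=[CH2:5].CO/[CH:2]=[CH:3]/C#N>>CO[C@@H:2]1[CH2:9][CH:1]=[CH:7][CH2:5][C@H:3]1C#N`. The methylene carbons C9 and C5 are the ends of the diene, with C1 and C7 between them. C2 carries the methoxy group and C3 carries the cyano group, and as drawn these two groups stand on opposite sides of the alkene double bond. The diene supplies four atoms of the ring and the alkene supplies two.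

Two bonds form. C9-C2 forms at the methoxy end of the alkene, and C5-C3 forms at the cyano end. Each of them joins one end of the diene to one carbon of the alkene. The bonds already present change as well: C9-C1 drops to a single bond, C7-C5 drops to a single bond, C2-C3 drops to a single bond, and C1-C7 rises to a double bond. The product `CO[C@@H:2]1[CH2:9][CH:1]=[CH:7][CH2:5][C@H:3]1C#N` is a ring of six atoms, with the methoxy group and the cyano group on neighbouring ring carbons and one ring double bond, between C1 and C7.

This list of changes is the same for both paths, and so is the product drawn. The fork lies in the name: one path goes through an endo transition state, the other through an exo transition state.

Progress along a bond will come up below, and for that bond orders are Wiberg bond orders in the IAO basis, at B3LYP-D3(BJ)/def2-SVP. Several questions are open. How long are C9-C2 and C5-C3 at each transition state? How far has each bond come? What barrier does each path have? Where do the two transition states part from one another?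

Take the endo path. Its optimised structure has lengths of 2.16 Å for C9-C2 and 2.25 Å for C5-C3 at the endo transition state. The same two labels serve for the exo path, and its saddle point shows lengths of 2.10 Å for C9-C2 and 2.32 Å for C5-C3 at the exo transition state.

With both structures in hand, the next question is the barrier. Energies are given in electronic energy at ωB97M-V/def2-TZVP//B3LYP-D3(BJ)/def2-SVP in the gas phase, unless something else is named, and a barrier is counted from the separated molecules. In the calculation, the barrier in electronic energy above the separated molecules at ωB97M-V/def2-TZVP//B3LYP-D3(BJ)/def2-SVP in the gas phase on the endo path, 27.3 kcal/mol, and that on the exo path, 26.5 kcal/mol, are about the same. Put as one gap, the barrier in electronic energy above the separated molecules at ωB97M-V/def2-TZVP//B3LYP-D3(BJ)/def2-SVP in the gas phase of the exo path and that of the endo path lie 0.8 kcal/mol apart, which counts as about the same. On the verdict, the exo path and the endo path lie too close to name a winner.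

What sets the two transition states apart? The answer goes one bond at a time. For the bond at the methoxy end, C9-C2 at the exo transition state, 2.10 Å, is shorter than that bond at the endo transition state, 2.16 Å. For the bond at the cyano end, C5-C3 at the endo transition state, 2.25 Å, is shorter than that bond at the exo transition state, 2.32 Å.

How do the two new bonds stand against each other within each structure? On the endo path, C9-C2 and C5-C3 are about equally far along at the endo transition state. In the exo structure, C5-C3 at the exo transition state, 2.32 Å, is longer than C9-C2, 2.10 Å. Set side by side on their shares of bond change, the two paths are about the same in the share of its change in bond order that C9-C2 has made and the share of its change in bond order that C5-C3 has made, all at the transition state.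

Where on the path do these structures stand? As computed, the transition state is early in both paths.

Two energies remain. For the whole reaction, the reaction energy in electronic energy between the separate, relaxed molecules of the two sides at ωB97M-V/def2-TZVP//B3LYP-D3(BJ)/def2-SVP in the gas phase on the endo path, -40.9 kcal/mol, and that on the exo path, -40.9 kcal/mol, are about the same. Turning to the level of the geometries, the barrier in electronic energy above the separated molecules at B3LYP-D3(BJ)/def2-SVP in the gas phase on the endo path, 21.5 kcal/mol, and that on the exo path, 20.7 kcal/mol, are about the same.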